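In `CC(C)(C)[C+]([CH:4]=[CH2:7])/[CH:3]=[CH:2]/C>>CC(C)(C)C1=[CH:3][C@@H:2](C)[CH2:7][CH+:4]1` the tert-butyl group sits on the cationic carbon, which also carries C3 and C4. The five carbons C7, C4, the cationic carbon, C3 and C2 make up one open chain. C2, at one end of that chain, bears a methyl group and a hydrogen, while C7, at the other end, is a methylene end. C3 and C4 each carry one hydrogen.

As drawn, from left to right, this step is a 4 pi electrocyclic ring closure of a pentadienyl cation.

Joining the two ends of the chain closes a ring. Among the bonds that change, C7-C2 forms, C7-C4 drops to a single bond and C3-C2 drops to a single bond. The product carries a five-membered ring, with the formal charge on C4 and the tert-butyl group on the ring carbon that is double-bonded to C3. C2 now has four single bonds and keeps its methyl group.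

How high is the climb to the saddle point of this closure? One saddle point can be quoted as several numbers, so which number is meant, and how much do the kinds of energy differ?

The bare electronic energy is the place to begin. What follows is electronic energy at ωB97M-V/def2-TZVP on geometries from B3LYP-D3(BJ)/def2-SVP in the gas phase wherever nothing else is named, with each barrier counted from the reactant at its lowest located minimum. The ring closure has a barrier in electronic energy above the reactant at its lowest located minimum at ωB97M-V/def2-TZVP//B3LYP-D3(BJ)/def2-SVP in the gas phase that comes to 8.4 kcal/mol.

What does zero-point energy do? The closure carries a barrier in electronic energy with zero-point energy above the reactant at its lowest located minimum at ωB97M-V/def2-TZVP//B3LYP-D3(BJ)/def2-SVP in the gas phase that comes to 8.0 kcal/mol. Going from electronic energy to electronic energy with zero-point energy at B3LYP-D3(BJ)/def2-SVP in the gas phase moves the barrier, counted from the reactant at its lowest located minimum, by 0.4 kcal/mol, which counts as about the same.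

And enthalpy? The calculation places here a barrier in enthalpy above the reactant at its lowest located minimum at ωB97M-V/def2-TZVP//B3LYP-D3(BJ)/def2-SVP in the gas phase that comes to 7.4 kcal/mol.

Free energy is the next question. The closure has a barrier in free energy (harmonic, 1 atm) above the reactant at its lowest located minimum at ωB97M-V/def2-TZVP//B3LYP-D3(BJ)/def2-SVP in the gas phase that comes to 8.6 kcal/mol. Going from electronic energy to free energy (harmonic, 1 atm) at B3LYP-D3(BJ)/def2-SVP in the gas phase moves the barrier, counted from the reactant at its lowest located minimum, by 0.2 kcal/mol, which counts as about the same.

Does the treatment of the low modes change that answer? The computed closure has a barrier in free energy (low modes after Grimme, 1 atm) above the reactant at its lowest located minimum at ωB97M-V/def2-TZVP//B3LYP-D3(BJ)/def2-SVP in the gas phase that comes to 8.6 kcal/mol. Going from electronic energy to free energy (low modes after Grimme, 1 atm) at B3LYP-D3(BJ)/def2-SVP in the gas phase moves the barrier, counted from the reactant at its lowest located minimum, by 0.2 kcal/mol, which counts as about the same.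

One choice remains open. The standard state of a free energy for a dissolved species is the fixed reference concentration to which that free energy refers. With that reference, the closure has a barrier in free energy (harmonic, 1 M) above the reactant at its lowest located minimum at ωB97M-V/def2-TZVP//B3LYP-D3(BJ)/def2-SVP in the gas phase that comes to 8.6 kcal/mol. The low-mode treatment after Grimme leads to a barrier in free energy (low modes after Grimme, 1 M) above the reactant at its lowest located minimum at ωB97M-V/def2-TZVP//B3LYP-D3(BJ)/def2-SVP in the gas phase that comes to 8.6 kcal/mol.

Where does the step lead?

The closure shows a reaction energy in electronic energy between the minima at the two ends of the path at ωB97M-V/def2-TZVP//B3LYP-D3(BJ)/def2-SVP in the gas phase that comes to -14.2 kcal/mol.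

The step shows a reaction energy in electronic energy between the minima at the two ends of the path at B3LYP-D3(BJ)/def2-SVP in the gas phase that comes to -10.8 kcal/mol.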